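How far along its path does the saddle point lie when tert-butyl alcohol adds to a carbonyl oxide, and where does that place this step among others of its kind?

Start at the reactant end of the path, before any bond has started to change, with the whole reaction in view: `C[C:3](C)=[O+:7][O-:6].CC(C)(C)[OH:9]>>CC(C)(C)[O:9][C:3](C)(C)[O:7][OH:6]`. The step drawn here, read from left to right, is a gas-phase addition of the O-H bond of a single water or alcohol molecule across a carbonyl oxide.

Take the two molecules one at a time. The carbonyl oxide is `C[C:3](C)=[O+:7][O-:6]`, the carbonyl oxide of acetone. Its carbon C3 carries two methyl groups and no hydrogen, and it is joined by a double bond to O7. O7 bears the formal positive charge and is bonded in turn to the terminal oxygen O6, which bears the formal negative charge. The three atoms C3, O7 and O6 make up a chain, and both of its ends take part in the reaction.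

The alcohol is `CC(C)(C)[OH:9]`. Its oxygen O9 carries the hydrogen H9 on one side and a tert-butyl group on the other, so the carbon next to O9 bears three methyl groups and no hydrogen.

Now read across the arrow. Two bonds form and one breaks. C3-O9 forms, joining the alcohol oxygen to the carbon of the carbonyl oxide. O9-H9 breaks, and O6-H9 forms, so the hydrogen passes from the alcohol oxygen to the terminal oxygen of the chain. In the same step, C3-O7 drops to a single bond.

The product is `CC(C)(C)[O:9][C:3](C)(C)[O:7][OH:6]`, and it is one neutral molecule with no formal charges left. C3 now has four single bonds: two to its methyl groups, one to O7 and one to O9. O9 links C3 to the tert-butyl group and has lost its hydrogen. O7 sits between C3 and O6, and O6 carries the former H9, so C3 bears a hydroperoxide group. The two methyl groups on C3 and the tert-butyl group on O9 come through the step as drawn, each still attached where it began.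

At B3LYP-D3(BJ)/def2-SVP in the gas phase: electronic energies, counted from the complex of the two partners; a bond's progress is the share made of its change in Wiberg bond order between the path's two ends. The barrier comes to 11.1 kcal/mol, the reaction energy to -21.0 kcal/mol. At the saddle point C3-O9 measures 1.99 Å (bond order 0.35), O6-H9 measures 1.38 Å (bond order 0.33) and O9-H9 measures 1.11 Å (bond order 0.56). The 79 steps of its class, computed alike, have a median of 27% for how far the three forming and breaking bonds have come at the saddle point, and eight of ten lie between 20% and 32%; here it is 31% on the mean: this step lies at the upper edge of that span, within a point of its end. Cut in two at their median reaction energy, -31.0 kcal/mol, these steps part so: the more downhill half has its saddle points at a median of 23%, the other half at 29%: in this class the bonds have come less far at the saddle points of the more downhill steps; this step is of the less downhill half. Beside two other classes computed alike, from the most downhill on, each with its median reaction energy and the median of how far the bonds have come at its saddle points: a 1,3-dipolar cycloaddition of an azomethine imine to an alkene, 126 steps: -37.4 kcal/mol, 31%; this step's class, 79 steps: -31.0 kcal/mol, 27%; a sulfoxide syn elimination, 70 steps: +1.4 kcal/mol, 50%. Eight of ten or more of the steps of this step's class keep within 7 points of its median; allow for as much on a next step of the class; less far the more downhill that next step is. At the more reliable ωB97M-V/def2-TZVP the median reaction energy for the sulfoxide syn elimination would be about +10 kcal/mol in place of +1.4 kcal/mol.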